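Which methylene end of the diene `C[C:7](=[CH2:5])[C:9](F)=[CH2:2]`, C2 or C5, goes to the carbonyl carbon of the aldehyde `COC[CH:8]=[O:3]`?

The diene is a chain of four carbons, C2, C9, C7 and C5, with a double bond at each end. C9 carries the fluorine and C7 the methyl group. The aldehyde has its double bond between C8 and O3, and C8 also carries the methoxymethyl group. In all four paths the aldehyde adds across C2 and C5, and the reacting atoms form a ring of six atoms at the transition state. C7-C9 rises to a double bond, C2-C9 and C5-C7 drop to single bonds, and C8-O3 drops to a single bond. What differs is which end takes which aldehyde atom, and by which name the path goes.

One branch joins C2 to C8 and C5 to O3: `C[C:7](=[CH2:5])[C:9](F)=[CH2:2].COC[CH:8]=[O:3]>>COC[C@H:8]1[CH2:2][C:9](F)=[C:7](C)[CH2:5][O:3]1`. In its product, C5 stands between O3 and the methyl-bearing C7. Path 3 and path 4 both go this way, path 3 through an endo transition state and path 4 through an exo one. The other branch joins C5 to C8 and C2 to O3: `C[C:7](=[CH2:5])[C:9](F)=[CH2:2].COC[CH:8]=[O:3]>>COC[C@@H:8]1[CH2:5][C:7](C)=[C:9](F)[CH2:2][O:3]1`. In its product, C2 stands between O3 and the fluorine-bearing C9. Path 1 is its endo path and path 2 its exo path. Their products, `COC[C@H:8]1[CH2:5][C:7](C)=[C:9](F)[CH2:2][O:3]1` and `COC[C@@H:8]1[CH2:5][C:7](C)=[C:9](F)[CH2:2][O:3]1`, are drawn with opposite configuration at C8. These are mirror images, and the hand drawn is arbitrary: each of these paths gives both.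

That leaves three questions open. How far has each pair of new bonds come at its transition state? How high does each barrier stand? And do the reaction energies go along with the barriers?

The geometries come before the energies. By bond order is meant the Wiberg bond order in the IAO basis, at B3LYP-D3(BJ)/def2-SVP. Along the branch joining C2 to C8, the endo saddle point has 1.99 Å for C2-C8 and 2.09 Å for C5-O3 at the transition state of path 3, and on average the two forming bonds stand at 41% of their change in bond order. It comes with a synchronicity of 0.80 at the transition state of path 3. Across the fork, the exo saddle point of the branch joining C5 to C8 shows 1.99 Å for C5-C8 and 2.09 Å for C2-O3 at the transition state of path 2, and on average the two forming bonds stand at 42% of their change in bond order. It comes with a synchronicity of 0.81 at the transition state of path 2. Back on the branch joining C2 to C8, the exo saddle point shows 1.98 Å for C2-C8 and 2.13 Å for C5-O3 at the transition state of path 4, and on average the two forming bonds stand at 40% of their change in bond order. It comes with a synchronicity of 0.76 at the transition state of path 4. The remaining endo saddle point shows 1.95 Å for C5-C8 and 2.12 Å for C2-O3 at the transition state of path 1, and on average the two forming bonds stand at 42% of their change in bond order. It comes with a synchronicity of 0.78 at the transition state of path 1.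

How high does each of these saddle points stand? Barriers are counted from the separated molecules; unless something else is named they are given in electronic energy, in the gas phase, at ωB97M-V/def2-TZVP//B3LYP-D3(BJ)/def2-SVP. In rising order of the barrier in electronic energy above the separated molecules at ωB97M-V/def2-TZVP//B3LYP-D3(BJ)/def2-SVP in the gas phase: path 3, 21.7 kcal/mol; path 1, 23.8 kcal/mol; path 4, 24.9 kcal/mol; path 2, 26.1 kcal/mol.

Set the two endo paths side by side, each from its own branch. Path 3 is favoured over path 1, of the paths computed, and the barrier in electronic energy above the separated molecules at ωB97M-V/def2-TZVP//B3LYP-D3(BJ)/def2-SVP in the gas phase of path 1 lies 2.1 kcal/mol above that of path 3. Within the branch joining C2 to C8, where the same bonds form under the names endo and exo, the barrier in electronic energy above the separated molecules at ωB97M-V/def2-TZVP//B3LYP-D3(BJ)/def2-SVP in the gas phase of path 4 lies 3.2 kcal/mol above that of path 3. Path 2 differs from path 3 both in the ends joined and in the name: the barrier in electronic energy above the separated molecules at ωB97M-V/def2-TZVP//B3LYP-D3(BJ)/def2-SVP in the gas phase of path 3 lies 4.4 kcal/mol below that of path 2.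

Which of the two new bonds has come further at each saddle point? At the transition state of path 3, C5-O3 is less advanced than C2-C8, and C2-C8 is further along than C5-O3 at the transition state of path 4. On the branch joining C5 to C8, at the transition state of path 2, C2-O3 is less advanced than C5-C8, and C5-C8 is further along than C2-O3 at the transition state of path 1.

And where do the saddle points stand between the separated molecules and the ring? The transition state is central in all four paths.

Now the products. Paths 3 and 4 end in one drawn product, and paths 1 and 2 in the two drawn forms at C8. In rising order of the reaction energy in electronic energy between the separate, relaxed molecules of the two sides at ωB97M-V/def2-TZVP//B3LYP-D3(BJ)/def2-SVP in the gas phase: path 3, -29.7 kcal/mol, and path 4, -29.7 kcal/mol, about the same; path 1, -28.3 kcal/mol, and path 2, -28.3 kcal/mol, about the same.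

Does the reaction energy go along with the barrier here?

Among the four paths, in three of the four pairs that differ in both, the lower barrier in electronic energy above the separated molecules at ωB97M-V/def2-TZVP//B3LYP-D3(BJ)/def2-SVP in the gas phase goes with the lower reaction energy between the separate, relaxed molecules of the two sides, in the other one with the higher; in two further pairs the barrier differs though the reaction energy does not.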